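Start from the substituents in `CC(C)(C)[C:5]#[N+:6][CH2-:9].c1csc([C:7]#[CH:4])c1>>CC(C)(C)[C:5]1=[N:6][CH2:9][CH:4]=[C:7]1c1cccs1`. In the left-hand molecule, C5 carries a tert-butyl group and is triple-bonded to N6. N6 bears the formal plus charge, and next to it sits the methylene end C9 with the formal minus charge. The alkyne has a thiophene ring on C7 and a hydrogen on C4. So C5 and C7 are the carbons that carry the groups, while C9 and C4 are the carbons that carry hydrogens. Two bonds form as drawn: C5-C7 joins the two group-bearing carbons, and C9-C4 joins the two hydrogen-bearing ones. C7-C4 and C5-N6 are each drawn triple on the left and double on the right. The product is a five-membered ring holding one nitrogen. The tert-butyl group on C5 and the thiophene ring on C7 stand on neighbouring ring atoms.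

The step drawn here, read from left to right, is a 1,3-dipolar cycloaddition of a nitrile ylide to an alkyne.

Anyone planning this step wants plain answers to a few questions. How high is the barrier? How far does that figure differ from level to level? And what is the reaction energy at each level?

The saddle point and the minima on both sides were optimised at B3LYP-D3(BJ)/def2-SVP, in the gas phase. Every other level here is a single point on those structures. What follows is electronic energy at B3LYP-D3(BJ)/def2-SVP in the gas phase, with each barrier counted from the separated molecules, wherever nothing else is named.

Take the shifts from the geometry's own level in turn. Start with the level whose name opens the same way. Set against B3LYP-D3(BJ)/def2-SVP, B3LYP/6-31G(d)//B3LYP-D3(BJ)/def2-SVP raises the barrier, counted from the separated molecules, by 7.9 kcal/mol; both barriers are in electronic energy in the gas phase. Next come two levels that share one functional on two basis sets. Set against B3LYP-D3(BJ)/def2-SVP, M06-2X/6-311+G(d,p)//B3LYP-D3(BJ)/def2-SVP raises the barrier, counted from the separated molecules, by 2.8 kcal/mol; both barriers are in electronic energy in the gas phase. On the other basis set, set against B3LYP-D3(BJ)/def2-SVP, M06-2X/6-31G(d)//B3LYP-D3(BJ)/def2-SVP raises the barrier, counted from the separated molecules, by 1.8 kcal/mol; both barriers are in electronic energy in the gas phase. The remaining two levels share one basis set and differ in functional. Set against B3LYP-D3(BJ)/def2-SVP, ωB97M-V/def2-TZVP//B3LYP-D3(BJ)/def2-SVP raises the barrier, counted from the separated molecules, by 3.4 kcal/mol; both barriers are in electronic energy in the gas phase. For its partner level, set against B3LYP-D3(BJ)/def2-SVP, ωB97X-D/def2-TZVP//B3LYP-D3(BJ)/def2-SVP raises the barrier, counted from the separated molecules, by 4.8 kcal/mol; both barriers are in electronic energy in the gas phase.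

Now the barriers themselves, in that order, with the geometry's own level at the head. One set of structures, the saddle point and the minima on both sides as optimised at B3LYP-D3(BJ)/def2-SVP, gives a barrier in electronic energy above the separated molecules in the gas phase of 2.5 kcal/mol at B3LYP-D3(BJ)/def2-SVP, 10.4 kcal/mol at B3LYP/6-31G(d), 5.3 kcal/mol at M06-2X/6-311+G(d,p), 4.3 kcal/mol at M06-2X/6-31G(d), 5.9 kcal/mol at ωB97M-V/def2-TZVP and 7.3 kcal/mol at ωB97X-D/def2-TZVP.

The same levels also price the whole step, from the two separate molecules to the ring. The calculation starts from a reaction energy of -89.9 kcal/mol at B3LYP-D3(BJ)/def2-SVP in the gas phase, in electronic energy, between the separate, relaxed molecules of the two sides. Next in the same order stands a reaction energy of -83.0 kcal/mol at B3LYP/6-31G(d)//B3LYP-D3(BJ)/def2-SVP in the gas phase, in electronic energy, between the separate, relaxed molecules of the two sides. The two levels with the shared functional give a reaction energy of -90.5 kcal/mol at M06-2X/6-311+G(d,p)//B3LYP-D3(BJ)/def2-SVP in the gas phase, in electronic energy, between the separate, relaxed molecules of the two sides and a reaction energy of -96.0 kcal/mol at M06-2X/6-31G(d)//B3LYP-D3(BJ)/def2-SVP in the gas phase, in electronic energy, between the separate, relaxed molecules of the two sides. The remaining pair give a reaction energy of -93.9 kcal/mol at ωB97M-V/def2-TZVP//B3LYP-D3(BJ)/def2-SVP in the gas phase, in electronic energy, between the separate, relaxed molecules of the two sides and a reaction energy of -92.7 kcal/mol at ωB97X-D/def2-TZVP//B3LYP-D3(BJ)/def2-SVP in the gas phase, in electronic energy, between the separate, relaxed molecules of the two sides.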